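Look at the drawing: `CCC[N+:8]([BH-:4](C)C)=[C:7](C)C>>CCC[N:8]([B:4](C)C)[CH:7](C)C`. What sits on the reacting atoms? B4 carries two methyl groups and the hydrogen H4, C7 carries two methyl groups, and N8 carries a propyl group. B4 and N8 are joined to each other, with a formal negative charge on B4 and a formal positive charge on N8, and C7 is double-bonded to N8. The step drawn here, read from left to right, is a hydride shift from boron to carbon in the Lewis adduct of a borane and an imine. The step starts from the Lewis adduct of the borane and the imine, and the B-N bond stays; the saddle point and the path are computed here for that adduct alone, in the gas phase. Which bonds change? B4-H4 breaks, and the new bond H4-C7 forms at the carbon end of the double bond. What becomes of that double bond? C7-N8 drops to a single bond. And what is new in the product, `CCC[N:8]([B:4](C)C)[CH:7](C)C`? C7 now bears the former H4 beside its two methyl groups, which gives N8 an isopropyl group. B4 now has three neighbours, its two methyl groups and N8, and neither B4 nor N8 bears a formal charge. The geometries come from B3LYP-D3(BJ)/def2-SVP; the barriers, electronic energies in the gas phase, count from the reactant at its lowest located minimum. This step's barrier is 25.8 kcal/mol at B3LYP/def2-SVP and 25.4 kcal/mol at B3LYP-D3(BJ)/def2-SVP: it moves by -0.4 kcal/mol. The moves of 108 steps computed alike in its class have the median 0.0 kcal/mol; between -0.5 kcal/mol and +0.6 kcal/mol fall eight of ten moves: this step lies inside that span. In the median the class hardly moves, by 0.0 kcal/mol: what matters is the allowance; take the barrier at B3LYP/def2-SVP of a next step computed alike and add the median of its class; the barrier at B3LYP-D3(BJ)/def2-SVP should lie within 0.6 kcal/mol of that: of the steps counted, eight of ten or more bear that out. Before anything is added, this step's two barriers stand 0.4 kcal/mol apart; adding the median gives 25.8 kcal/mol and leaves 0.4 kcal/mol: within the allowance. This step is itself among the 108 steps counted.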